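`COC(=O)[C:7]1=[CH:2][CH:5]=[CH:9][CH2:6][S:8]1>>COC(=O)[C:7](/[CH:2]=[CH:5]\[CH:9]=[CH2:6])=[S:8]`

`CC(C)(C)O[C:7]1=[CH:2][CH:5]=[CH:9][CH2:6][S:8]1>>CC(C)(C)O[C:7](/[CH:2]=[CH:5]\[CH:9]=[CH2:6])=[S:8]`

The two reactions drawn here belong to one class: read from left to right, each is a six-electron ring opening of a 2H-thiopyran, in which the bond from sulfur to the saturated ring carbon breaks, to an open-chain thiocarbonyl compound with a cis middle double bond.

The two reactants differ at one position: C7 carries a methoxycarbonyl group in the methoxycarbonyl member and a tert-butoxy group in the tert-butoxy member. The methoxycarbonyl group is attached through its carbonyl carbon, the tert-butoxy group through its oxygen. Each reactant is a ring of one sulfur atom and five carbon atoms, with two carbon-carbon double bonds and one methylene carbon. The ring atoms run in the order S8, C7, C2, C5, C9, C6, and C6 is the methylene carbon bonded to S8. In both members one bond breaks, S8-C6, and none forms. S8-C7 rises to a double bond, C6-C9 rises to a double bond and C5-C2 rises to a double bond, while C2-C7 drops to a single bond and C9-C5 drops to a single bond. The varied group sits on C7, an atom next to S8, which loses a bond; C7 itself neither gains nor loses a bond. Each product is an open chain: C7 carries the varied group and a double bond to S8, and the carbon chain runs from C7 through C2, C5 and C9 to C6, now a terminal methylene carbon.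

The zero of both barriers is the reactant at its lowest located minimum; which barrier is the lower is said only for gaps over 1.0 kcal/mol; the kind of energy and the medium stay the same throughout: electronic energy, in the gas phase; no structure is optimised anew for either level: the geometries are those of B3LYP-D3(BJ)/def2-SVP.

At M06-2X/def2-TZVP the barrier is 34.7 kcal/mol for the methoxycarbonyl member and 26.7 kcal/mol for the tert-butoxy member; the tert-butoxy member's is the lower by 8.0 kcal/mol.

The barriers at ωB97M-V/def2-TZVP are 35.8 kcal/mol for the methoxycarbonyl member and 27.4 kcal/mol for the tert-butoxy member, a gap of 8.4 kcal/mol with the tert-butoxy member as the lower.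

The change from M06-2X/def2-TZVP to ωB97M-V/def2-TZVP moves the methoxycarbonyl member's barrier by +1.1 kcal/mol and the tert-butoxy member's by +0.7 kcal/mol: the gap (the tert-butoxy member's barrier less the methoxycarbonyl member's) goes from -8.0 kcal/mol to -8.4 kcal/mol and so moves by 0.4 kcal/mol.

With 263 pairs of 242 reactions of this class counted, the sizes of the moves have these medians: 1.2 kcal/mol for a barrier, 0.2 kcal/mol for a gap; for eight of ten gaps the move is 0.4 kcal/mol or less; 154 of the pairs have a gap that is called at M06-2X/def2-TZVP: at ωB97M-V/def2-TZVP the order is kept in 148 of these, turned round in none and too close to call in 6; this pair is one of those counted.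

If a further pair of this class is in question, carry the gap over from M06-2X/def2-TZVP to ωB97M-V/def2-TZVP unchanged and allow 0.4 kcal/mol, which covers eight cases of ten; a barrier by itself moves by 1.2 kcal/mol in the median, at least twice as far as a gap (0.2 kcal/mol); these numbers are on the change of level alone, not on how true either level is.

The gap of this pair moves by 0.4 kcal/mol, which lies within the 0.4 kcal/mol that covers eight cases of ten; the tert-butoxy member has the lower barrier at M06-2X/def2-TZVP and at ωB97M-V/def2-TZVP alike: the order holds.

How often such an estimate holds was counted on some computed cases of the class; for further cases it may hold less often.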